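Groups first, in `C[N:6]=[N+:4]=[N-:3].COC(OC)/[CH:5]=[CH:1]/C>>COC(OC)[C@H:5]1[N:3]=[N:4][N:6](C)[C@@H:1]1C`: C1 carries a methyl group, C5 carries the dimethoxymethyl group, N6 carries a methyl group, and N3 is the bare end of the azide.

The step drawn here, read from left to right, is a 1,3-dipolar cycloaddition of an azide to an alkene.

N6-C1 and N3-C5 are the two bonds that form, and they close a five-membered ring of C1, C5, N3, N4 and N6. C1-C5 drops to a single bond, and so does N6-N4.

The forecaster reasoned that neither partner was activated. It thought the methyl group would donate only weakly and the dimethoxymethyl group would withdraw only mildly. It reasoned that the azide would have to bend at N4 and that both alkene carbons would have to pyramidalize. It expected an internal alkene to react less readily than a terminal one. The forecaster concluded that the step would be slow.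

The forecaster reasoned that two sigma bonds would replace two pi bonds. It expected the nitrogen-nitrogen unsaturation of the ring to take back part of that gain. It expected the loss of the azide's stabilisation to cost energy too. It concluded that the step would release energy on balance.

Now the convention for these notes: unless something else is named, barriers are counted from the separated molecules and given in electronic energy, in the gas phase, at ωB97M-V/def2-TZVP//B3LYP-D3(BJ)/def2-SVP. The saddle point stands at a barrier of 19.7 kcal/mol at ωB97M-V/def2-TZVP//B3LYP-D3(BJ)/def2-SVP in the gas phase, in electronic energy, above the separated molecules. The blind forecast of 22.5 kcal/mol for the barrier in electronic energy above the separated molecules at ωB97M-V/def2-TZVP//B3LYP-D3(BJ)/def2-SVP in the gas phase came out 2.8 kcal/mol too high.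

Same saddle point, other kinds of energy. Zero-point energy is the vibrational energy that a molecule keeps even in its lowest state. Bringing it in gives a barrier of 20.8 kcal/mol at ωB97M-V/def2-TZVP//B3LYP-D3(BJ)/def2-SVP in the gas phase, in electronic energy with zero-point energy, above the separated molecules. Enthalpy comes next, with a barrier of 20.1 kcal/mol at ωB97M-V/def2-TZVP//B3LYP-D3(BJ)/def2-SVP in the gas phase, in enthalpy, above the separated molecules.

Free energy gives a barrier of 33.4 kcal/mol at ωB97M-V/def2-TZVP//B3LYP-D3(BJ)/def2-SVP in the gas phase, in free energy (harmonic, 1 atm), above the separated molecules. Treating the low modes differently brings a barrier of 34.0 kcal/mol at ωB97M-V/def2-TZVP//B3LYP-D3(BJ)/def2-SVP in the gas phase, in free energy (low modes after Grimme, 1 atm), above the separated molecules. Changing the standard state as well brings a barrier of 32.1 kcal/mol at ωB97M-V/def2-TZVP//B3LYP-D3(BJ)/def2-SVP in the gas phase, in free energy (low modes after Grimme, 1 M), above the separated molecules.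

Now the levels of theory: keeping the structures of the saddle point and of the minima on both sides as B3LYP-D3(BJ)/def2-SVP gave them, the barrier in electronic energy above the separated molecules in the gas phase is 13.3 kcal/mol at B3LYP-D3(BJ)/def2-SVP, 16.6 kcal/mol at M06-2X/6-31G(d), 17.3 kcal/mol at ωB97X-D/def2-SVP, 22.0 kcal/mol at ωB97X-D/def2-TZVP and 19.7 kcal/mol at ωB97M-V/def2-TZVP.

Solvent models come last: going from the gas phase to a conductor-like polarizable continuum model of toluene at B3LYP-D3(BJ)/def2-SVP, in electronic energy, moves the barrier, counted from the separated molecules, by 0.6 kcal/mol: the two values count as about the same. Then the other solvent: going from the gas phase to a conductor-like polarizable continuum model of acetonitrile at B3LYP-D3(BJ)/def2-SVP, in electronic energy, moves the barrier, counted from the separated molecules, by 1.0 kcal/mol: the two values count as about the same.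

Where does the step lead? The path closes with a reaction energy of -26.5 kcal/mol at ωB97M-V/def2-TZVP//B3LYP-D3(BJ)/def2-SVP in the gas phase, in electronic energy, between the minima at the two ends of the path. The full step shows a reaction energy of -35.1 kcal/mol at ωB97M-V/def2-TZVP//B3LYP-D3(BJ)/def2-SVP in the gas phase, in electronic energy, between the separate, relaxed molecules of the two sides. The blind forecast of -21.0 kcal/mol for the reaction energy in electronic energy between the separate, relaxed molecules of the two sides at ωB97M-V/def2-TZVP//B3LYP-D3(BJ)/def2-SVP in the gas phase came out 14.1 kcal/mol too high.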